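`C[Si](C)(C)O[C:7](=[CH2:3])[CH2:9][O:6][S@:1](C)=O`

The bonds at issue are C3-S1 and C9-O6, in the step `C[Si](C)(C)O[C:7](=[CH2:3])[CH2:9][O:6][S@:1](C)=O>>C[Si](C)(C)O[C:7]([CH2:3][S@@:1](C)(=O)=[O:6])=[CH2:9]`. The step drawn here, read from left to right, is a [2,3] rearrangement of an allyl sulfinate to an allyl sulfone. On the left stands `[CH2:3]=[C:7]([CH2:9][O:6][S@:1](C)=O)O[Si](C)(C)C`, a sulfinate: S1 is drawn as a stereocentre and carries a methyl group and a doubly bonded oxygen, and its third substituent, O6, links it to the methylene carbon C9. C9 is attached to C7, which bears the trimethylsilyloxy group and is doubly bonded to the terminal methylene carbon C3. On the right stands `[CH2:9]=[C:7]([CH2:3][S:1](C)(=O)=[O:6])O[Si](C)(C)C`, a sulfone: S1 carries a methyl group, two doubly bonded oxygens, one of them O6, and the methylene carbon C3. C3 is attached to C7, which bears the trimethylsilyloxy group and is doubly bonded to C9, now the terminal methylene carbon. The new bond on the product side is C3-S1, between sulfur and the carbon that is the alkene terminus of the reactant. C9-O6, the link from the methylene carbon to the sulfinate oxygen, is gone. C7-C9 rises to a double bond, and C3-C7 drops to a single bond. O6-S1 rises to a double bond. Reaction energies are differences between the reactant and the product, each at its lowest located minimum; one set of geometries, optimised at B3LYP-D3(BJ)/def2-SVP, serves both levels; the energies are electronic, in the gas phase. This step's reaction energy reads 4.7 kcal/mol at B3LYP-D3(BJ)/def2-SVP and -10.6 kcal/mol at B3LYP-D3(BJ)/def2-TZVP; that is a shift of -15.3 kcal/mol; the reaction energy's sign turns between the two levels. In this class, with 97 steps counted, the shift has a median of -14.5 kcal/mol, eight of ten from -15.4 kcal/mol to -13.2 kcal/mol; this step, one of those counted, lies inside that span. As to a further step of the class, take 14.5 kcal/mol off its reaction energy at B3LYP-D3(BJ)/def2-SVP to estimate the one at B3LYP-D3(BJ)/def2-TZVP, allowing 1.3 kcal/mol, that span's farthest reach from its median; what the margin covers is the shift's spread among the counted steps, not the error of either level. Applied to this step, the rule turns 4.7 kcal/mol into -9.8 kcal/mol (less 14.5 kcal/mol), against -10.6 kcal/mol at B3LYP-D3(BJ)/def2-TZVP; the difference, 0.8 kcal/mol, is inside the margin.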